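`N#C[C:7]#[N+:9][O-:4].CO[C:1]1=[CH:3]CCC1=O>>CO[C@:1]12C(=O)CC[C@H:3]1[O:4][N:9]=[C:7]2C#N`

`N#C[C:7]#[N+:9][O-:4].C[C:1]1=[CH:3]CCC1=O>>C[C@:1]12C(=O)CC[C@H:3]1[O:4][N:9]=[C:7]2C#N`

Taken from left to right as drawn, the one reaction is a 1,3-dipolar cycloaddition of a nitrile oxide to an alkene and so is the other.

The single change between the two structures is the group on C1: the methoxy member has a methoxy group there, bound through its oxygen, and the methyl member has a methyl group. On the left-hand side of each reaction stand two separate molecules. One is common to both members: the nitrile oxide, in which C7 carries the cyano group and is triply bonded to N9, with a formal positive charge on N9 and a formal negative charge on O4. The other is a five-membered carbocycle with a ketone; its ring holds the C1-C3 double bond, and C1 is bonded to the carbonyl carbon. On the right-hand side stands one molecule with no formal charges. It has two bonds that the left-hand side lacks, C7-C1 and O4-C3. C1-C3 drops to a single bond, and C7-N9 is drawn as a double bond in place of the triple bond. A new five-membered ring, made up of C1, C3, O4, N9 and C7, shares C1-C3 with the carbocycle. In each member the group sits directly on C1, an atom whose bonds change. On the left-hand side C1 is a doubly bonded ring carbon; on the right-hand side it is a ring-fusion carbon bonded to C3, C7 and the carbonyl carbon.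

Both reaction energies are defined alike: the difference between the separate, relaxed molecules of the two sides, with the left-hand side subtracted; reactants and products keep the structures optimised at B3LYP-D3(BJ)/def2-SVP, at whichever level their energy is computed; reaction energies are ranked with their signs, the more negative being the lower, and not ranked at 1.0 kcal/mol or less apart; gas phase and electronic energy are common to the four reaction energies.

At B3LYP/def2-SVP the reaction energy of the methoxy member is -24.0 kcal/mol and that of the methyl member -28.8 kcal/mol; the methyl member's reaction energy is the lower of the two, by 4.8 kcal/mol.

At B3LYP-D3(BJ)/def2-SVP, -32.2 kcal/mol is computed as the reaction energy of the methoxy member, -36.7 kcal/mol as that of the methyl member; the methyl member's reaction energy is the lower of the two, by 4.5 kcal/mol.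

On paper, the methyl member's reaction forwards and the methoxy member's backwards add up to an exchange, whose energy is the methyl member's reaction energy less the methoxy member's.

Between B3LYP/def2-SVP and B3LYP-D3(BJ)/def2-SVP the shifts in reaction energy are -8.2 kcal/mol for the methoxy member, -7.9 kcal/mol for the methyl member; the difference between the two changes by 0.3 kcal/mol, from -4.8 kcal/mol to -4.5 kcal/mol.

Within the class (865 counted pairs from 961 reactions), this change of level shifts a reaction energy by 7.4 kcal/mol and the difference within a pair by 0.6 kcal/mol, median sizes; in eight pairs out of ten the difference changes by at most 1.3 kcal/mol; for the 597 pairs that can be ranked at B3LYP/def2-SVP, the ranking at B3LYP-D3(BJ)/def2-SVP is the same in 528, reversed in 8 and too close to call in 61; this pair is part of that count.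

If the pair is a new one of this class, the difference at B3LYP/def2-SVP serves as the estimate at B3LYP-D3(BJ)/def2-SVP, to within 1.3 kcal/mol eight times out of ten; the ranking is kept in 528 of 597 ranked pairs; for a single reaction energy the median shift is 7.4 kcal/mol, two times the difference's 0.6 kcal/mol or more; the counts compare one setting with the other and give no verdict on either level.

In this pair the difference changes by 0.3 kcal/mol, within the rule's 1.3 kcal/mol; the ranking is the same both times: the methyl member lies lower at B3LYP/def2-SVP and at B3LYP-D3(BJ)/def2-SVP.

How often such an estimate holds was counted on some computed cases of the class; for further cases it may hold less often.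

On the same geometries the more reliable ωB97M-V/def2-TZVP gives reaction energies of -42.0 kcal/mol for the methoxy member and -46.9 kcal/mol for the methyl member.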